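How high is the barrier of the step `C[CH:9]=[N+:2]=[N-:3].C[C:5]#[C:7]c1ccco1>>C[C@H:9]1[N:2]=[N:3][C:5](C)=[C:7]1c1ccco1`, and what does its transition state look like?

The forecaster could see the structures and the bonds that change, and it could see no number from the calculation. The step drawn here, read from left to right, is a 1,3-dipolar cycloaddition of a diazo compound to an alkyne. Partner A is `C[CH:9]=[N+:2]=[N-:3]`, which bears N2, N3 and C9, and partner B is `C[C:5]#[C:7]c1ccco1`, which bears C5 and C7. In the drawing, C9 carries a methyl group, C5 carries a methyl group and C7 carries the furan ring. The bonds C9-C7 and N3-C5 must form, and the product holds a ring of five atoms.

The forecaster reasoned that C9 would act as the nucleophilic end of the dipole and would attack C7. It expected C7 to be the better acceptor, since it mistakenly thought that the furan ring should stabilise negative charge at C5 (the ring sits on C7 and would stabilise such charge on that carbon instead) and since the methyl group on C5 should disfavour attack there. The forecaster expected N3-C5 to be the longer of the two new contacts at the transition state, since the terminal nitrogen should be the less nucleophilic end. For the barrier, the forecaster thought that the furan and methyl groups would make the alkyne electron-rich, which would be a mismatch with the nucleophilic diazo carbon. It judged that the overall interaction would be only modestly favourable, and that the furan ring would have to rotate somewhat out of conjugation. The forecaster concluded that both distances would stay far above their product values, so the transition state should be early.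

Now the calculation. The path has a single stage, with a single imaginary frequency of 411i cm-1 at the saddle point. The optimised saddle point has a C9-C7 distance of 2.29 Å at the transition state, and the forecast of 2.25 Å for C9-C7 is 0.04 Å shorter than the calculated value and counts as a hit. The second new contact comes in at an N3-C5 distance of 2.32 Å, and the forecast of 2.55 Å for N3-C5 is 0.23 Å longer than the calculated value. The closed ring has a C9-C7 distance of 1.50 Å at the product end of the path and an N3-C5 distance of 1.42 Å.

How far have the bonds come? By bond order is meant the Wiberg bond order in the IAO basis, by charge the IAO charge, at B3LYP-D3(BJ)/def2-SVP. The bond order of C9-C7 at the transition state, 0.27, and that of N3-C5, 0.24, are about the same. Elsewhere among the reacting atoms the saddle point has a bond order of 1.33 for C9-N2 at the transition state, a bond order of 2.41 for C7-C5 and a bond order of 2.27 for N2-N3. In terms of progress, C9-C7 stands at 27% of its change in bond order, and N3-C5 stands at 22% of its change in bond order. On average the two forming bonds stand at 24% of their change in bond order. The blind forecast that the transition state would be early holds: the saddle point is early.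

On charge, partner A has given up 0.12 e of charge at the transition state, and partner B has taken up 0.12 e of charge at the transition state. On the frontier orbitals, the gap from the HOMO of partner B to the LUMO of partner A at B3LYP-D3(BJ)/def2-SVP, 4.6 eV, is smaller than the gap from the HOMO of partner A to the LUMO of partner B at B3LYP-D3(BJ)/def2-SVP, 5.1 eV.

That leaves the energy. Energies are given in electronic energy at ωB97M-V/def2-TZVP//B3LYP-D3(BJ)/def2-SVP in the gas phase and a barrier is counted from the complex of the two partners, unless something else is named. The overall balance of the step is a -56.2 kcal/mol reaction energy in electronic energy between the minima at the two ends of the path at ωB97M-V/def2-TZVP//B3LYP-D3(BJ)/def2-SVP in the gas phase. Reaching the geometry of the saddle point costs each partner energy: the electronic distortion energy of partner B at B3LYP-D3(BJ)/def2-SVP in the gas phase, 11.5 kcal/mol, is smaller than that of partner A, 15.2 kcal/mol. The 15.2 kcal/mol of electronic energy to distort partner A, the 11.5 kcal/mol of electronic energy to distort partner B and the electronic interaction energy of -16.6 kcal/mol between them add up to the barrier of 10.1 kcal/mol in electronic energy above the separated molecules at B3LYP-D3(BJ)/def2-SVP in the gas phase. The climb named in the question comes to a barrier of 18.1 kcal/mol in electronic energy above the complex of the two partners at ωB97M-V/def2-TZVP//B3LYP-D3(BJ)/def2-SVP in the gas phase. The blind forecast of 23.0 kcal/mol for the barrier in electronic energy above the complex of the two partners at ωB97M-V/def2-TZVP//B3LYP-D3(BJ)/def2-SVP in the gas phase lies 4.9 kcal/mol over the calculated value.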